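The forecaster could see the structures, the bonds that change, the level and the medium. It could see no number of the calculation: no energy, no length, no bond order. The step as drawn is `C=CC[N+:6](=[CH2:2])[O-:5].CC(=O)N(C)[CH:8]=[CH2:9]>>C=CC[N:6]1[CH2:2][CH2:9][C@@H:8](N(C)C(C)=O)[O:5]1`. The step drawn here, read from left to right, is a 1,3-dipolar cycloaddition of a nitrone to an alkene. Partner A is `C=CC[N+:6](=[CH2:2])[O-:5]`, which bears C2, O5 and N6, and partner B is `[CH2:9]=[CH:8]N(C)C(C)=O`, which bears C8 and C9.

What can anyone read from the drawing? In partner A, C2 is a methylene end joined to N6, and N6 also carries O5 and an allyl group. In partner B, C8 bears an amide nitrogen and C9 is the terminal methylene. Two bonds form, C2-C9 and O5-C8. C2-N6 and C9-C8 each drop to a single bond. The product holds a ring of five atoms: N6, C2, C9, C8 and O5.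

The forecaster reasoned that the amide nitrogen on C8 pushed density toward C9. It thought that the unsubstituted C2 was a good acceptor. The forecaster concluded that the strongest overlap would fall on the pair C2 and C9. The forecaster argued that O5-C8 would lag behind C2-C9. It judged partner A a very reactive dipole and partner B a strongly activated alkene. A low barrier should come from that pairing, with an early transition state and both forming bonds still long. The forecaster guessed a figure for the barrier and a length for each forming bond.

The sceptic's opening question is whether one saddle point links the two ends at all. The optimised structure has a single imaginary frequency of 395i cm-1, and along the path the bonds change in one stage.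

Where do the new bonds stand in that structure? The carbon-carbon contact comes to view with C2-C9 at 2.10 Å at the transition state. The forecast of 2.12 Å for C2-C9 turned out 0.02 Å too long, which counts as a hit. The carbon-oxygen contact is the other unknown, and the calculation has O5-C8 at 2.27 Å. The forecast of 2.40 Å for O5-C8 turned out 0.13 Å too long, which counts as a hit. For a yardstick, the finished ring has C2-C9 at 1.55 Å at the product end of the path and O5-C8 at 1.44 Å.

A length alone leaves open how much bonding exists, so a second measure is needed. The bond orders are of Wiberg's kind, in the IAO basis and the charges are IAO charges, at B3LYP-D3(BJ)/def2-SVP. In these terms the new bonds carry a bond order of 0.45 for C2-C9 at the transition state and a bond order of 0.27 for O5-C8. The bonds of the partners themselves carry a bond order of 1.35 for C2-N6, a bond order of 1.47 for C9-C8 and a bond order of 1.21 for N6-O5. How far has the step come? C2-C9 stands at 45% of its change in bond order, and O5-C8 stands at 29% of its change in bond order. The calculation also assigns a synchronicity of 0.78 at the transition state. The two forming bonds have made 37% of their change in bond order on average at the transition state. The blind forecast that the transition state would be early holds: the transition state is early.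

Which way does electron charge pass on the way there? Partner B has given up 0.06 e of charge at the transition state, and partner A has taken up 0.06 e of charge at the transition state. The frontier orbitals stand beside this: the gap from the HOMO of partner A to the LUMO of partner B at B3LYP-D3(BJ)/def2-SVP, 6.0 eV, is larger than the gap from the HOMO of partner B to the LUMO of partner A at B3LYP-D3(BJ)/def2-SVP, 5.2 eV.

What does it cost to reach this shape? That question needs energies, and their terms must be fixed. Energies are given in electronic energy at ωB97M-V/def2-TZVP//B3LYP-D3(BJ)/def2-SVP in the gas phase and a barrier is counted from the complex of the two partners, unless something else is named. The transition state computed for this step is the endo one; the exo one lies lower in energy. The electronic distortion energy of partner A at B3LYP-D3(BJ)/def2-SVP in the gas phase, 17.7 kcal/mol, is larger than that of partner B, 14.2 kcal/mol. Against those costs stands an electronic interaction energy of -25.9 kcal/mol between the two distorted partners at the transition state at B3LYP-D3(BJ)/def2-SVP in the gas phase. The 17.7 kcal/mol of electronic energy to distort partner A, the 14.2 kcal/mol of electronic energy to distort partner B and the electronic interaction energy of -25.9 kcal/mol between them add up to the barrier of 6.0 kcal/mol in electronic energy above the separated molecules at B3LYP-D3(BJ)/def2-SVP in the gas phase.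

What waits at the far end? The path closes with a reaction energy that comes to -26.3 kcal/mol between the minima at the two ends of the path, in electronic energy at ωB97M-V/def2-TZVP//B3LYP-D3(BJ)/def2-SVP in the gas phase.

One height remains to be named. The calculation arrives at a barrier of 18.5 kcal/mol above the complex of the two partners, in electronic energy at ωB97M-V/def2-TZVP//B3LYP-D3(BJ)/def2-SVP in the gas phase. The blind forecast of 13.5 kcal/mol for the barrier in electronic energy above the complex of the two partners at ωB97M-V/def2-TZVP//B3LYP-D3(BJ)/def2-SVP in the gas phase turned out 5.0 kcal/mol too low.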